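`C/[CH:2]=[O+:7]/[O-:5].CC/[CH:3]=[CH:4]/[N+](=O)[O-]`

Both reactions share the dipole `C/[CH:2]=[O+:7]/[O-:5]`, in which C2 is bonded to O7 and O7 to the terminal O5. Both alkenes carry a nitro group on C4, and in both reactions C2 and O5 add to the two alkene carbons: two bonds form, C2-C3 and O5-C4. Drawn for the ethyl member, the step is `C/[CH:2]=[O+:7]/[O-:5].CC/[CH:3]=[CH:4]/[N+](=O)[O-]>>CC[C@H:3]1[C@@H:2](C)[O:7][O:5][C@@H:4]1[N+](=O)[O-]`. The product is a five-membered ring holding two neighbouring oxygens.

The one difference is the group on C3: ethyl in `CC/[CH:3]=[CH:4]/[N+](=O)[O-]`, trifluoromethyl in `O=[N+]([O-])/[CH:4]=[CH:3]/C(F)(F)F`. C3 is itself a reacting atom, the end of the new bond C2-C3, and C4, the adjacent alkene carbon, is the end of the new bond O5-C4. What does exchanging this group do to the barrier? Does the bond at C3 respond, the bond at C4, or both? What happens to the charges on the alkene carbons?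

For the energies below, energies are given in electronic energy at ωB97M-V/def2-TZVP//B3LYP-D3(BJ)/def2-SVP in the gas phase, unless something else is named, and a barrier is counted from the complex of the two partners. Across the pair, going from the ethyl member to the trifluoromethyl member lowers the barrier in electronic energy above the complex of the two partners at ωB97M-V/def2-TZVP//B3LYP-D3(BJ)/def2-SVP in the gas phase by 1.6 kcal/mol, from 3.8 kcal/mol to 2.2 kcal/mol. Each member now has a transition state to inspect, and the charges are IAO charges and the bond orders are of Wiberg's kind, in the IAO basis, at B3LYP-D3(BJ)/def2-SVP. In the calculation, the transition state is early in both members.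

The group stands on C3. The bond to ask about now is C2-C3, the one that ends on that carbon. How long is it at each saddle point? The optimised structures show that C2-C3 at the transition state of the ethyl member, 2.33 Å, is shorter than that bond at the transition state of the trifluoromethyl member, 2.45 Å. Then comes the bond one carbon away, where O5 meets C4: O5-C4 at the transition state of the ethyl member, 2.25 Å, is longer than that bond at the transition state of the trifluoromethyl member, 2.17 Å. How do the two bonds compare in progress within the trifluoromethyl member? At the transition state of the trifluoromethyl member, O5-C4 and C2-C3 are about equally far along.

The charges come next. At C3, the carbon that bears the group, the charge on C3 at the transition state of the ethyl member, -0.15 e, is more positive than that at the transition state of the trifluoromethyl member, -0.25 e. At C4, the carbon that bears the nitro group, the charge on C4 at the transition state of the ethyl member, -0.04 e, is more negative than that at the transition state of the trifluoromethyl member, -0.01 e. At the terminal oxygen of the dipole, the charge on O5 at the transition state of the ethyl member, -0.38 e, and that at the transition state of the trifluoromethyl member, -0.37 e, are about the same.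

Where does the step end? Both paths end in the ring, and the reaction energy in electronic energy between the minima at the two ends of the path at ωB97M-V/def2-TZVP//B3LYP-D3(BJ)/def2-SVP in the gas phase for the ethyl member, -57.9 kcal/mol, and that for the trifluoromethyl member, -57.8 kcal/mol, are about the same. And with the geometry's own method? The ethyl member has a barrier for the ethyl member of 2.0 kcal/mol in electronic energy above the complex of the two partners at B3LYP-D3(BJ)/def2-SVP in the gas phase. The trifluoromethyl member has a barrier for the trifluoromethyl member of 1.0 kcal/mol in electronic energy above the complex of the two partners at B3LYP-D3(BJ)/def2-SVP in the gas phase.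

Which distance at the transition state goes with the barrier in this pair?

In this pair the lower barrier in electronic energy above the complex of the two partners at ωB97M-V/def2-TZVP//B3LYP-D3(BJ)/def2-SVP in the gas phase goes with the shorter O5-C4 distance at the transition state.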